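Which groups sit at the reacting atoms? In `CC[N:4]=[C:7]=NC`, an ethyl group sits on N4, and C7 stands between N4 and a second nitrogen that bears a methyl group. In `[O:6]=[CH:8][OH:2]`, which is formic acid, C8 carries one hydrogen, O6 by a double bond, and O2, which bears H2. The product side holds one molecule, `CC[NH:4]/[C:7](=N/C)[O:6][CH:8]=[O:2]`.

As drawn, from left to right, this step is an addition of a carboxylic acid to a carbodiimide over a ring of six, giving the O-acylisourea.

Which bonds are new on the product side, and which are gone? N4-H2 and C7-O6 form, and O2-H2 breaks.

Which drawn bond types differ between the two sides? N4-C7 drops to a single bond, O6-C8 drops to a single bond, and C8-O2 rises to a double bond.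

What surrounds the reacting atoms in the product? N4 bears the ethyl group, the former H2 and C7. C7 bears N4, O6 and, by a double bond, the nitrogen with the methyl group. O6 links C7 to a formyl group, made up of C8, its hydrogen and O2.

The energies are electronic, in the gas phase; reaction energies are differences between the separate, relaxed molecules of the two sides; one set of geometries, optimised at B3LYP-D3(BJ)/def2-SVP, serves both levels.

This step's reaction energy is -20.9 kcal/mol at B3LYP-D3(BJ)/def2-SVP and -14.0 kcal/mol at B3LYP-D3(BJ)/def2-TZVP: a shift of +6.9 kcal/mol.

In this class, with 71 steps counted, the shift has its median at +6.5 kcal/mol; +6.1 kcal/mol to +7.3 kcal/mol holds eight of ten; not among those counted, this step lies inside that span.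

For a further step of this class, the reaction energy at B3LYP-D3(BJ)/def2-TZVP is estimated as the one at B3LYP-D3(BJ)/def2-SVP plus 6.5 kcal/mol; 0.8 kcal/mol is the margin, that span's farthest reach from its median; it is the shift's spread that the margin measures: how near either level comes to the true value is another matter.

Worked on this step, -20.9 kcal/mol plus 6.5 kcal/mol makes -14.4 kcal/mol; at B3LYP-D3(BJ)/def2-TZVP the calculation gives -14.0 kcal/mol; the difference, 0.4 kcal/mol, is inside the margin; without the median shift the two values lie 6.9 kcal/mol apart.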